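Take the drawing first: `Clc1ccc([CH:9]=[N+:2]=[N-:5])cc1.FC(F)C[C:7]#[CH:4]>>FC(F)C[C:7]1=[CH:4][N:5]=[N:2][C@@H:9]1c1ccc(Cl)cc1`. C9 carries one hydrogen and a para-chlorophenyl ring, and it sits next to N2, which is joined in turn to the end nitrogen N5. On the other molecule, C4 is the open end of the triple bond with one hydrogen, while C7 carries a methylene group that leads on to a difluoromethyl end. For names, partner A is `[N-:5]=[N+:2]=[CH:9]c1ccc(Cl)cc1`, which bears N2, N5 and C9, and partner B is `[CH:4]#[C:7]CC(F)F`, which bears C4 and C7.

As drawn, from left to right, this step is a 1,3-dipolar cycloaddition of a diazo compound to an alkyne.

Reading across the arrow, C9-C7 forms and N5-C4 forms, and a five-membered ring closes through C9, N2, N5, C4 and C7. C9-N2 drops to a single bond and C7-C4 drops to a double bond. The carbon with the aryl ring ends up bonded to the carbon with the chain.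

That leaves plain questions for anyone planning this step. How far have the new bonds come at the saddle point? How much of the old bonding remains there? Which partner hands over charge? How high is the climb, and where does the step end?

The optimised saddle point has C9-C7 at 2.28 Å and N5-C4 at 2.24 Å at the transition state. The closed ring has C9-C7 at 1.51 Å at the product end of the path and N5-C4 at 1.43 Å. To judge progress, note that by bond order is meant the Wiberg bond order in the IAO basis, by charge the IAO charge, at B3LYP-D3(BJ)/def2-SVP. The new bonds stand at a bond order of 0.29 for C9-C7 at the transition state and a bond order of 0.29 for N5-C4. The old bonds show a bond order of 2.55 for C7-C4 and a bond order of 2.27 for N5-N2. In terms of progress, the two forming bonds have made 27% of their change in bond order on average. At the transition state, C9-C7 and N5-C4 are about equally far along. The saddle point is early, and the path runs in one stage.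

As for the charge, partner A has given up 0.09 e of charge at the transition state, and partner B has taken up 0.09 e of charge at the transition state.

Now the energies: unless the sentence names something else, read every energy as electronic energy at ωB97M-V/def2-TZVP on geometries from B3LYP-D3(BJ)/def2-SVP in the gas phase and every barrier as measured from the separated molecules. On the frontier orbitals, the gap from the HOMO of partner B to the LUMO of partner A at B3LYP-D3(BJ)/def2-SVP, 5.9 eV, is smaller than the gap from the HOMO of partner A to the LUMO of partner B at B3LYP-D3(BJ)/def2-SVP, 6.4 eV. For the climb itself, the calculation gives a 15.1 kcal/mol barrier at ωB97M-V/def2-TZVP//B3LYP-D3(BJ)/def2-SVP in the gas phase, in electronic energy, above the separated molecules.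

Choice of solvent comes up next. The barrier, counted from the separated molecules, rises by 1.7 kcal/mol on the way from the gas phase into the SMD (solvation model based on density) continuum model of toluene, at B3LYP-D3(BJ)/def2-SVP, in electronic energy. The barrier, counted from the separated molecules, rises by 3.1 kcal/mol on the way from the gas phase into the SMD (solvation model based on density) continuum model of acetonitrile, at B3LYP-D3(BJ)/def2-SVP, in electronic energy.

The step ends with a reaction energy of -53.9 kcal/mol at ωB97M-V/def2-TZVP//B3LYP-D3(BJ)/def2-SVP in the gas phase, in electronic energy, between the separate, relaxed molecules of the two sides.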